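What could the forecaster see? Only the drawn structures, the list of bonds that change, the method and the medium. No energy, no distance, no bond order. I put myself in the same seat and read the structures before anything else.

The reactant is `CN(C)[C:4](=[CH2:1])[O:3][CH2:6]/[CH:5]=[CH:8]/Cl`. C4 carries the dimethylamino group. C4 is doubly bonded to the methylene carbon C1 and singly bonded to O3. O3 is tied to the methylene carbon C6. C6 is joined to C5, and C5 is doubly bonded to C8. C8 bears the chlorine. I count the chain: C1, C4, O3, C6, C5, C8. Six atoms, with a double bond at each end of the chain.

The product is `CN(C)[C:4]([CH2:1][C@H:8](Cl)[CH:5]=[CH2:6])=[O:3]`. Now I go through the changes one at a time. C1-C8 forms. O3-C6 breaks. C4-O3 rises to a double bond, and this gives the carbonyl of a dimethylamide group. C6-C5 rises to a double bond, and this gives a terminal alkene. C1-C4 drops to a single bond. C5-C8 drops to a single bond. C8 ends up with four different neighbours and becomes a stereocentre. The six reacting atoms close a ring at the transition state, and its shape is a chair.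

Next, the reasoning of the forecast. The forecaster reasoned that the dimethylamino group on C4 would be the substituent that matters. It reasoned that nitrogen would push electron density into the C1-C4 double bond and would steady positive character at C4. The forecaster inferred that O3-C6 could therefore stretch a good way while C1-C8 would still be long. For the barrier, the forecaster argued that the developing amide carbonyl should make the climb easier than in an allyl vinyl ether without the amino group. The chlorine on C8 was thought to pull against bond formation at that carbon through the sigma frame, and the forecaster thought that its lone pairs might give something back to the allyl part. Overall it expected the chlorine to cost a small amount. On position, the forecaster reasoned that advanced breaking and delayed forming should average out, so the transition state was expected to sit midway.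

Now I turn to the optimised saddle point. I check that it is a proper one: the structure has a single imaginary frequency of 525i cm-1, and the path runs in one stage.

I start with the new carbon-carbon contact. The chair has a C1-C8 distance of 2.35 Å at the transition state. The forecast of 2.35 Å for C1-C8 was exactly right, which counts as a hit.

Then the carbon-oxygen bond that must go. It starts from an O3-C6 distance of 1.43 Å at the reactant end of the path. In the saddle-point geometry I find an O3-C6 distance of 1.85 Å at the transition state. On this second distance, the forecast of 2.05 Å for O3-C6 was 0.20 Å too long.

Lengths alone do not tell me how far each bond has come. I need bond orders, and I fix what they mean: bond orders are Wiberg bond orders in the IAO basis and charges are IAO charges, at B3LYP-D3(BJ)/def2-SVP. For the new bond, C1-C8 has covered 31% of the way to its product bond order at the transition state. For the bond to oxygen, O3-C6 has covered 48% of the way to its product bond order. And the two forming and breaking bonds have made 40% of their change in bond order on average. Where does that place the saddle point along the path? The blind forecast that the transition state would be central does not hold: this is an early transition state.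

Only the height is left. I settle the convention before I quote any energy: the level is ωB97M-V/def2-TZVP//B3LYP-D3(BJ)/def2-SVP in the gas phase and the energies are given in electronic energy, unless something else is named; a barrier is counted from the reactant at its lowest located minimum. The reaction as a whole comes with a -34.0 kcal/mol reaction energy in electronic energy between the separate, relaxed molecules of the two sides at ωB97M-V/def2-TZVP//B3LYP-D3(BJ)/def2-SVP in the gas phase. The climb to the chair comes out as a 25.9 kcal/mol barrier in electronic energy above the reactant at its lowest located minimum at ωB97M-V/def2-TZVP//B3LYP-D3(BJ)/def2-SVP in the gas phase. As to that height, the blind forecast of 25.0 kcal/mol for the barrier in electronic energy above the reactant at its lowest located minimum at ωB97M-V/def2-TZVP//B3LYP-D3(BJ)/def2-SVP in the gas phase was 0.9 kcal/mol too low, which counts as a hit.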